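`COC(=O)[C:3]1=[C:5](Br)[N:10](C)[C:2](=[O:1])[C:4]1=[O:9]`

How far along its path does the saddle point of this step lie, and does the step go with others of its class?

Begin with the two bonds that have to break, N10-C2 and C2-C4, and read them in the reaction as drawn: `COC(=O)[C:3]1=[C:5](Br)[N:10](C)[C:2](=[O:1])[C:4]1=[O:9]>>COC(=O)[C:3](/[C:5](Br)=[N:10]/C)=[C:4]=[O:9].[C-:2]#[O+:1]`.

The step drawn here, read from left to right, is a loss of carbon monoxide from a pyrrole-2,3-dione to an imidoylketene.

The drawing has no bond forming between atoms that were apart, so the work lies in those two breaking bonds and in what the remaining atoms do with the electrons they leave behind.

Take the reactant atom by atom. It is a five-membered ring of C3, C5, N10, C2 and C4. C3 and C5 are joined by a double bond. C2 and C4 are both carbonyl carbons, C2 carrying O1 and C4 carrying O9, and they are neighbours in the ring, with C2 standing between N10 and C4. Three groups stand on the other ring atoms: a methyl ester group on C3, a bromine atom on C5 and a methyl group on N10.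

Now look at C2. It carries nothing but O1 and its two ring bonds, so when N10-C2 and C2-C4 break, C2 leaves with O1 as carbon monoxide, and C2-O1 rises to a triple bond. What stays behind is an open chain, so one molecule goes in and two come out.

Follow that chain from the nitrogen end. N10 keeps its methyl group and is now bound to C5 alone among the former ring atoms. N10-C5 rises to a double bond, and the bromine atom stays on C5, the carbon of that bond. C3-C5 drops to a single bond. C4-C3 rises to a double bond, which gives the ketene unit of C3, C4 and O9. C4-O9 is drawn double on both sides of the arrow. The methyl ester group stays on C3, the atom bonded to both C4 and C5, so the ketene's carbon end carries that group and the imidoyl carbon C5.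

How far a bond has come means the share that it has made of its change in Wiberg bond order between the path's two ends; energies are electronic, at B3LYP-D3(BJ)/def2-SVP, in the gas phase, counted from the minimum at the reactant end of the path.

This step's barrier is 41.0 kcal/mol and its reaction energy +28.5 kcal/mol.

The saddle point in numbers: N10-C2 2.10 Å (bond order 0.28) and C2-C4 2.17 Å (bond order 0.30).

There the two breaking bonds have come 70% of their way on the mean; in its class, 227 steps computed alike, the median is 74% and eight of ten lie between 71% and 77%: this step lies at the lower edge of that span, within a point of its end.

Halved at the median of their reaction energies, +38.0 kcal/mol, these steps show a median of 73% at the saddle points of the less uphill half and of 76% in the other half: in this class the bonds have come less far at the saddle points of the less uphill steps; this step is of the less uphill half.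

Three classes computed alike, in the order of their median reaction energies, each with that median and with the median of how far the bonds have come at its saddle points: 372 steps of the kind a retro-Diels-Alder loss of carbon dioxide from the bicyclic adduct of a 2-pyrone and an alkyne: -53.4 kcal/mol, 39%; 210 steps of the kind an electrocyclic ring opening of a cyclobutene: -9.5 kcal/mol, 45%; this step's own class, 227 steps: +38.0 kcal/mol, 74%.

Eight of ten or more of the steps of this step's class keep within 3 points of its median; allow for as much on a next step of the class; less far the less uphill that next step is. With the geometries unchanged, a better level, ωB97M-V/def2-TZVP, gives this step a reaction energy of +21.2 kcal/mol. At ωB97M-V/def2-TZVP the median reaction energy for this step's class would be about +29 kcal/mol in place of +38.0 kcal/mol.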